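Student: In `N#[C:7]/[C:6](O)=[CH:4]\[OH:5]>>O[C:6]#[CH:4].N#[C:7][OH:5]`, which bonds have to be made and broken among O5, C7, C6 and C4, and what does each of these atoms carry?

Tutor: The steps classed with this one are steps that start from one molecule, taken from a public data set and computed anew; they share one pattern of bonds with it: a carbon-oxygen bond forms, a carbon-carbon bond breaks, a carbon-oxygen bond breaks and a carbon-carbon double bond becomes a triple bond. Of a structure only the changing bonds, and which of them have an atom in common, decide on membership; 10 non-hydrogen atoms is the largest member's size. Here O5-C7 is the bond to be made, and C6-C7 and C4-O5 are the two bonds to be broken. The reactant is an alkene with a double bond between C6 and C4, and it carries two hydroxyl groups and a cyano group. C6 bears one hydroxyl group, whose oxygen has no label, and the cyano group, which it holds through C7. C7 is joined to nitrogen by a triple bond. C4 bears a hydrogen and the second hydroxyl group, whose oxygen is O5. As drawn, the cyano group and O5 stand on the same side of the double bond. At the saddle point C6, C7, O5 and C4 form a ring of four atoms. The step gives two molecules from one. The new bond O5-C7 belongs to cyanic acid, in which C7 bears nitrogen and O5, and O5 bears its hydrogen. The other product is ethynol, with a triple bond between C6 and C4, the hydroxyl group on C6 and the hydrogen on C4.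

In this class one molecule passes through the saddle point; level, geometries and harmonic frequencies: B3LYP-D3(BJ)/def2-SVP; an ideal gas, 298.15 K, 1 atm; barriers count from the minimum at the reactant end of the path. The Gibbs free energy of activation is the electronic barrier plus the changes in zero-point energy and thermal enthalpy, plus the entropy term, which is minus the temperature times the change in entropy. The electronic barrier of this step, 87.9 kcal/mol, becomes 86.2 kcal/mol in free energy: the correction amounts to -1.7 kcal/mol. Among 78 steps of this class the correction runs from -4.5 kcal/mol to -2.0 kcal/mol in four cases of five, with -3.0 kcal/mol as its median; the step told here lies over that range. An estimate for a further step of the class: its electronic barrier with 3.0 kcal/mol taken off, give or take 1.5 kcal/mol; at least four counted steps in five bear that out. For this step the median correction gives 84.9 kcal/mol, the computed barrier 86.2 kcal/mol: a gap of 1.3 kcal/mol, inside the margin; the margin is the longer of that range's two sides from the median, so a step beyond the end nearer the median can still lie inside it.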